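Right, let's start with what you can read off the drawing: `N#C[C:3]1=[CH:2]CC[CH:8]=[CH:1]1.COC(=O)[C:4]#[C:6]C>>COC(=O)[C:4]1=[C:6](C)[C@H:2]2CC[C@@H:8]1[CH:1]=[C:3]2C#N`. Look at the ring on the left. A cyano group sits on C3, and C3 is bonded to both C2 and C1. C2 and C8 each carry one hydrogen, and each is bonded to a ring methylene. Now the partner on the right. The ester group sits on C4 and a methyl group sits on C6. What has to change? Two bonds form, C2-C6 and C8-C4. In the ring, C3-C1 rises to a double bond, while C2-C3 and C1-C8 drop to single bonds. In the partner, C6-C4 drops to a double bond.

As drawn, from left to right, this step is a Diels-Alder reaction with an alkyne as the dienophile. Turning an acyl group about its bond to the alkyne carbon can give more than one saddle point, and only one of them is given here, so its barrier is not shown to be the lowest; in a check of twelve reactions of ester and ketone alkynes (b3lyp-d3bj with def2-svp, three starts each, one group turned) two or three were found, the next about as high as the lowest on ten.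

So what is open? How high is the barrier of this step? From which starting point do you count it? Does the number move when you change the level of theory?

We need a convention, so take the setting, unless another is named: electronic energy, ωB97M-V/def2-TZVP//B3LYP-D3(BJ)/def2-SVP, the gas phase, with a barrier measured from the separated molecules. For this step you get a barrier of 19.7 kcal/mol in electronic energy above the separated molecules at ωB97M-V/def2-TZVP//B3LYP-D3(BJ)/def2-SVP in the gas phase.

Where else can the count begin? Your two molecules also form a complex. From there you read a barrier of 27.1 kcal/mol in electronic energy above the complex of the two partners at ωB97M-V/def2-TZVP//B3LYP-D3(BJ)/def2-SVP in the gas phase. How far apart do the two zeros lie? Counted from the complex of the two partners the barrier in electronic energy at B3LYP-D3(BJ)/def2-SVP in the gas phase is 10.3 kcal/mol higher than counted from the separated molecules. The depth of the complex is no sharp number here: in a double-zeta basis close partners borrow each other's basis functions, and that lowers both the complex and the transition state by a few kcal/mol against the separated molecules.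

Now hold the geometries fixed and change the method. What does each one give?

On the geometries optimised at B3LYP-D3(BJ)/def2-SVP, the saddle point's and those of the minima on both sides, the barrier in electronic energy above the separated molecules in the gas phase comes to 13.0 kcal/mol at B3LYP-D3(BJ)/def2-SVP, 11.7 kcal/mol at PBE0-D3(BJ)/def2-SVP, 20.1 kcal/mol at ωB97X-D/6-311+G(d,p), 18.3 kcal/mol at ωB97X-D/def2-SVP and 19.7 kcal/mol at ωB97M-V/def2-TZVP.

Next, measure each against the method that built the geometries. With B3LYP-D3(BJ)/def2-SVP as the reference, PBE0-D3(BJ)/def2-SVP//B3LYP-D3(BJ)/def2-SVP gives a barrier, counted from the separated molecules, that is 1.3 kcal/mol lower, in electronic energy in the gas phase. Then, with B3LYP-D3(BJ)/def2-SVP as the reference, ωB97X-D/def2-SVP//B3LYP-D3(BJ)/def2-SVP gives a barrier, counted from the separated molecules, that is 5.3 kcal/mol higher, in electronic energy in the gas phase. Finally, with B3LYP-D3(BJ)/def2-SVP as the reference, ωB97X-D/6-311+G(d,p)//B3LYP-D3(BJ)/def2-SVP gives a barrier, counted from the separated molecules, that is 7.1 kcal/mol higher, in electronic energy in the gas phase.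

And what happens when you surround the molecules with a medium? Take one solvent with its two models. The barrier, counted from the separated molecules, moves by 0.7 kcal/mol on the way from the gas phase into a conductor-like polarizable continuum model of toluene, at B3LYP-D3(BJ)/def2-SVP, in electronic energy: the two values count as about the same. Then, the barrier, counted from the separated molecules, rises by 2.2 kcal/mol on the way from the gas phase into the SMD (solvation model based on density) continuum model of toluene, at B3LYP-D3(BJ)/def2-SVP, in electronic energy. Now take the other solvent. The barrier, counted from the separated molecules, rises by 1.4 kcal/mol on the way from the gas phase into a conductor-like polarizable continuum model of acetonitrile, at B3LYP-D3(BJ)/def2-SVP, in electronic energy. Then, the barrier, counted from the separated molecules, rises by 2.2 kcal/mol on the way from the gas phase into the SMD (solvation model based on density) continuum model of acetonitrile, at B3LYP-D3(BJ)/def2-SVP, in electronic energy.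

Where does the step lead? The path closes with a reaction energy that comes to -47.4 kcal/mol in electronic energy between the minima at the two ends of the path at B3LYP-D3(BJ)/def2-SVP in the gas phase. The calculation gives a reaction energy that comes to -48.7 kcal/mol in electronic energy between the minima at the two ends of the path at ωB97M-V/def2-TZVP//B3LYP-D3(BJ)/def2-SVP in the gas phase.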